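Start with what sits on the atoms that react. In `C/[CH:7]=[CH:4]/[CH:8]=[CH2:6].FC(F)[CH:3]=[O:1]>>C[C@@H:7]1[CH:4]=[CH:8][CH2:6][C@@H:3](C(F)F)[O:1]1` the diene `[CH2:6]=[CH:8]/[CH:4]=[CH:7]/C` carries a methyl group on C7, while its other end, C6, is a bare methylene. The partner is an aldehyde: C3 bears one hydrogen, the carbonyl oxygen O1 and the group that varies through the series.

All four members share the same bond changes. C6-C3 forms and C7-O1 forms, and a ring of six atoms closes: C7, C4, C8, C6, C3 and O1. C3-O1 drops to a single bond, C6-C8 and C4-C7 each drop to a single bond, and C8-C4 rises to a double bond.

What differs, and how close does it stand to the reacting atoms? Each varying group is attached directly to C3. In the difluoromethyl member, `[O:1]=[CH:3]C(F)F`, the attached carbon bears two fluorines. In the dimethoxymethyl member, `COC([CH:3]=[O:1])OC`, it bears two oxygens, each with a methyl group. In the 1,3-dioxolan-2-yl member, `[O:1]=[CH:3]C1OCCO1`, it again bears two oxygens, here tied into a five-membered ring by a two-carbon bridge. In the acetoxymethyl member, `CC(=O)OC[CH:3]=[O:1]`, it is a methylene with one oxygen, and that oxygen carries an acetyl group. Three members have two heteroatoms on the carbon next to C3, and one has a single oxygen there.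

What order of barriers might one read from this? The forecaster reasoned that these groups would act mainly by induction on the carbonyl. It reasoned that anything lowering the empty orbital of the carbonyl should lower the barrier. The forecaster expected that the difluoromethyl group would withdraw most strongly and would give the lowest barrier. The two groups with two oxygens should come next, the forecaster argued. It reasoned that the compact 1,3-dioxolan-2-yl group should stand slightly ahead of the floppier dimethoxymethyl group. The forecaster judged that the acetoxymethyl group would have the weakest effect on the aldehyde and would bring the highest barrier.

How high are the barriers in the calculation? The setting, unless another is named: electronic energy, ωB97M-V/def2-TZVP//B3LYP-D3(BJ)/def2-SVP, the gas phase, with a barrier measured from the separated molecules. The members are compared by their exo transition states, and the endo ones are left out. The blind forecast that the barriers would rise in the order the difluoromethyl member, the 1,3-dioxolan-2-yl member, the dimethoxymethyl member and the acetoxymethyl member holds as far as the calculation tells them apart: in rising order of the barrier in electronic energy above the separated molecules at ωB97M-V/def2-TZVP//B3LYP-D3(BJ)/def2-SVP in the gas phase: the difluoromethyl member, 16.4 kcal/mol, and the 1,3-dioxolan-2-yl member, 16.6 kcal/mol, about the same; the dimethoxymethyl member, 19.0 kcal/mol; the acetoxymethyl member, 22.6 kcal/mol. Across the four members the calculation finds a range of 6.2 kcal/mol between the lowest and the highest value of the barrier in electronic energy above the separated molecules at ωB97M-V/def2-TZVP//B3LYP-D3(BJ)/def2-SVP in the gas phase in the series.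

Now the reaction energies. In rising order of the reaction energy in electronic energy between the separate, relaxed molecules of the two sides at ωB97M-V/def2-TZVP//B3LYP-D3(BJ)/def2-SVP in the gas phase: the difluoromethyl member, -34.2 kcal/mol; the 1,3-dioxolan-2-yl member, -32.7 kcal/mol; the dimethoxymethyl member, -31.3 kcal/mol; the acetoxymethyl member, -29.0 kcal/mol. Does the reaction energy go along with the barrier here?

Among the four members, in every pair that differs in both, the lower barrier in electronic energy above the separated molecules at ωB97M-V/def2-TZVP//B3LYP-D3(BJ)/def2-SVP in the gas phase goes with the lower reaction energy between the separate, relaxed molecules of the two sides.

Next come the transition states themselves. By bond order is meant the Wiberg bond order in the IAO basis, at B3LYP-D3(BJ)/def2-SVP. The optimised structures carry lengths of 2.04 Å for C6-C3 and 2.12 Å for C7-O1 at the transition state of the difluoromethyl member and lengths of 2.02 Å for C6-C3 and 2.10 Å for C7-O1 at the transition state of the 1,3-dioxolan-2-yl member. The remaining pair has lengths of 2.06 Å for C6-C3 and 2.07 Å for C7-O1 at the transition state of the dimethoxymethyl member and lengths of 2.05 Å for C6-C3 and 2.07 Å for C7-O1 at the transition state of the acetoxymethyl member.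

How far have the new bonds come at these saddle points? The two forming bonds have made 38% of their change in bond order on average at the transition state of the difluoromethyl member, and the two forming bonds have made 40% of their change in bond order on average at the transition state of the 1,3-dioxolan-2-yl member. For the remaining pair, the two forming bonds have made 40% of their change in bond order on average at the transition state of the dimethoxymethyl member, and the two forming bonds have made 40% of their change in bond order on average at the transition state of the acetoxymethyl member.

How evenly do the two bonds change? The structures come with a synchronicity of 0.79 at the transition state of the difluoromethyl member and a synchronicity of 0.79 at the transition state of the 1,3-dioxolan-2-yl member. The remaining pair has a synchronicity of 0.83 at the transition state of the dimethoxymethyl member and a synchronicity of 0.82 at the transition state of the acetoxymethyl member. C6-C3 is further along than C7-O1 at the transition state of the difluoromethyl member, and at the transition state of the 1,3-dioxolan-2-yl member, C7-O1 is less advanced than C6-C3.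

Where on the path do the saddle points stand? The transition state of the difluoromethyl member is early, and the transition state of the 1,3-dioxolan-2-yl member is early. The transition state of the dimethoxymethyl member is early, and the transition state of the acetoxymethyl member is central.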